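A: The forecaster thought at once of a ring closure on seeing `C/[C:1](N)=[C:5](N)/[CH:3]=[CH:9]/N` beside `C[C:1]1(N)[CH:9](N)[CH:3]=[C:5]1N`. The chain runs C1, C5, C3, C9. C1 bears a methyl group and an amino group, C5 an amino group, C9 an amino group. C1-C9 forms, and the reacting atoms make a ring of four.

B: And the other bonds, as drawn?

A: C5-C1 drops to a single bond. C5-C3 rises to a double bond. C3-C9 drops to a single bond. Nothing breaks.

B: How did the forecaster get from there to a height for the barrier?

A: The forecaster reasoned that the bare diene would set a high reference for this closure. It reasoned that the amino groups on the two chain ends should steady the twisted transition state, and that the one on C5 should help to spread charge over the middle. It expected the fully substituted carbon forming at C1 to push the other way. The forecaster concluded that the barrier should lie somewhat under that of the bare diene.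

B: And the look of the saddle point?

A: The forecaster assumed that the small ring would put the product above the reactant. It reasoned that the transition state should therefore lean toward the product, and that the ends would be close but not yet bonded. It guessed a length for the forming bond on those grounds and expected a late transition state.

B: Then geometry first. Where are the two ends at the saddle point?

A: The calculation gives C1-C9 at 2.21 Å at the transition state. For the closed ring it gives C1-C9 at 1.60 Å at the product end of the path. The mode that carries the molecule across has a single imaginary frequency of 376i cm-1, and the path has a single stage.

B: How far along are the bonds? Say what the measures are.

A: On the measures, the charges are IAO charges and the bond orders are of Wiberg's kind, in the IAO basis, at B3LYP-D3(BJ)/def2-SVP. The calculation finds C1-C9 with a bond order of 0.44 at the transition state and C5-C3 with a bond order of 1.48. The two flanking bonds come out as C5-C1 with a bond order of 1.20 and C3-C9 with a bond order of 1.25. By the calculation, C1-C9 stands at 46% of its change in bond order.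

B: The forecaster spoke of charge at the ends. What do the charges show?

A: In the open chain the calculation gives C1 with a charge of 0.05 e at the reactant end of the path and C9 with a charge of -0.04 e. At the saddle point it gives C1 with a charge of 0.02 e at the transition state and C9 with a charge of 0.00 e.

B: Now the energies. State the convention.

A: For what comes next, the level is ωB97M-V/def2-TZVP//B3LYP-D3(BJ)/def2-SVP in the gas phase and the energies are given in electronic energy, unless something else is named; a barrier is counted from the minimum at the reactant end of the path. The calculation gives a barrier of 38.2 kcal/mol in electronic energy above the minimum at the reactant end of the path at ωB97M-V/def2-TZVP//B3LYP-D3(BJ)/def2-SVP in the gas phase.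

B: Does that number hang on the functional?

A: By the calculation, the same saddle point gives a barrier in electronic energy above the minimum at the reactant end of the path in the gas phase of 37.9 kcal/mol at B3LYP-D3(BJ)/def2-SVP, 39.7 kcal/mol at M06-2X/def2-TZVP and 38.2 kcal/mol at ωB97M-V/def2-TZVP.

B: And the product against the reactant?

A: The calculation gives a reaction energy of 6.3 kcal/mol in electronic energy between the minima at the two ends of the path at ωB97M-V/def2-TZVP//B3LYP-D3(BJ)/def2-SVP in the gas phase.

B: Then take the guesses one at a time. The height?

A: On the height, the blind forecast of 38.0 kcal/mol for the barrier in electronic energy above the minimum at the reactant end of the path at ωB97M-V/def2-TZVP//B3LYP-D3(BJ)/def2-SVP in the gas phase came out 0.2 kcal/mol too low, which counts as a hit.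

B: The forming bond?

A: On its length, the blind forecast of 2.15 Å for C1-C9 at the transition state came out 0.06 Å too short, which counts as a hit.

B: And the place of the saddle point on the path?

A: On that point, the blind forecast that the transition state would be late does not hold: the saddle point is central.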